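`C[Si](C)(C)[N:5]=[N+:7]=[N-:8].C1CC1[CH:9]=[CH2:3]>>C[Si](C)(C)[N:5]1[N:7]=[N:8][C@H:9](C2CC2)[CH2:3]1`

`FC(F)(F)c1ccc([N:5]=[N+:7]=[N-:8])cc1.C1CC1[CH:9]=[CH2:3]>>FC(F)(F)c1ccc([N:5]2[N:7]=[N:8][C@@H:9](C3CC3)[CH2:3]2)cc1`

Taken from left to right as drawn, the one reaction is a 1,3-dipolar cycloaddition of an azide to an alkene and so is the other.

The single change between the two structures is the group on N5: the trimethylsilyl member has a trimethylsilyl group there, the 4-(trifluoromethyl)phenyl member a 4-(trifluoromethyl)phenyl group. On the left-hand side of each reaction stand two separate molecules. One is the azide, a chain of three nitrogens, N5, N7 and N8, with a formal plus charge on N7 and a formal minus charge on N8. The other is the alkene, the same in both members, with a double bond between C3 and C9; C3 is the methylene end, and C9 bears a cyclopropyl ring. On the right-hand side of each reaction stands one molecule, built on a five-membered ring of N5, N7, N8, C9 and C3, and the formal charges are gone. The new bonds are the same in both members: N5-C3 forms and N8-C9 forms. C3-C9 drops to a single bond, and so does N5-N7. In the trimethylsilyl member, silicon is bonded directly to N5, one of the atoms whose bonds change, on the azide chain at the left and on the ring at the right. In the 4-(trifluoromethyl)phenyl member, a benzene ring carbon is bonded directly to N5 on both sides, and the trifluoromethyl group lies further off, on the ring carbon para to that one.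

Reaction energies are ranked with their signs, the more negative being the lower, and not ranked at 1.0 kcal/mol or less apart; the four reaction energies are computed at B3LYP-D3(BJ)/def2-SVP for the gas phase; a reaction energy is, for both members, the difference between the separate, relaxed molecules of the two sides, left-hand side subtracted from right-hand side; reactants and products keep the structures optimised at B3LYP-D3(BJ)/def2-SVP, where their harmonic frequencies are computed as well; in the free energies the temperature is 298.15 K and each molecule is an ideal gas at 1 atm; a product that is one molecule has less free motion than the two reactants had, and only the free energy counts that loss of entropy.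

In electronic energy, -19.8 kcal/mol is computed as the reaction energy of the trimethylsilyl member, -28.6 kcal/mol as that of the 4-(trifluoromethyl)phenyl member; the two differ by 8.8 kcal/mol, with the 4-(trifluoromethyl)phenyl member the lower.

The trimethylsilyl member has a reaction energy of -3.4 kcal/mol in free energy, the 4-(trifluoromethyl)phenyl member one of -12.2 kcal/mol; the 4-(trifluoromethyl)phenyl member's reaction energy is the lower of the two, by 8.8 kcal/mol.

Run the 4-(trifluoromethyl)phenyl member's reaction forwards and the trimethylsilyl member's backwards, on paper: the energy of that exchange is the 4-(trifluoromethyl)phenyl member's reaction energy less the trimethylsilyl member's.

As the kind of energy changes, the trimethylsilyl member's reaction energy shifts by +16.4 kcal/mol, the 4-(trifluoromethyl)phenyl member's by +16.4 kcal/mol; the difference is -8.8 kcal/mol both times: unchanged to the tenth.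

For this class the count runs over 490 pairs, which draw on 505 reactions: the median sizes are 17.6 kcal/mol for the shift of a reaction energy and 0.4 kcal/mol for the change of a difference; in eight pairs out of ten the change stays at 0.7 kcal/mol or less; a lower member is named in electronic energy in 350 pairs; in free energy that member stays lower in 320, gives way in 1, and the call is too close in 29; this pair is part of that count.

Given a further pair from this class, estimate the difference in free energy by the one in electronic energy; eight times out of ten the two lie within 0.7 kcal/mol; in 320 of the 350 ranked pairs the lower member stays the same; single reaction energies are shifted at least twice as much, 17.6 kcal/mol against 0.4 kcal/mol in the median; what is measured is the change of the kind of energy, not the error of the harmonic treatment.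

In this pair the difference is the same to the tenth at both settings, within the rule's 0.7 kcal/mol; the 4-(trifluoromethyl)phenyl member stays the lower member, in electronic energy and in free energy.

How often such an estimate holds was counted on some computed cases of the class; for further cases it may hold less often.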